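Start with the drawing: `COC(=O)c1ccc([C@@H:2]([CH:3]=[CH2:6])[O:5][C:8]#[N:1])cc1>>COC(=O)c1ccc(/[CH:2]=[CH:3]\[CH2:6][N:1]=[C:8]=[O:5])cc1`. On the left, C2 bears a benzene ring with the ester group on the opposite side of that ring. C2 also bears the vinyl group C3 and C6, plus the oxygen O5. That oxygen holds the cyano group, with C8 bound to O5 and N1 at the open end.

As drawn, from left to right, this step is a [3,3]-sigmatropic rearrangement of an allylic cyanate or thiocyanate to an isocyanate or isothiocyanate.

Reading across the arrow, the new bond N1-C6 forms and O5-C2 breaks. C3-C6 drops to a single bond, N1-C8 drops from a triple to a double bond, C2-C3 rises to a double bond and C8-O5 rises to a double bond. At the transition state the reacting atoms form a ring of six atoms.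

What should such a step cost, and what should it pay? The forecaster reasoned that a cyanate would be less stable than the matching isocyanate. It reasoned that the new double bond would also gain conjugation with the aryl ring. The forecaster thought that the cis alkene would take a little back, and that the benzylic ether-like stabilization would be lost. On the climb, the forecaster reasoned that the benzylic position would weaken the polar carbon-oxygen bond. It argued that the ester-bearing ring would give slightly less help, and that reaching the cis alkene would add to the cost.

For the energies, note that unless something else is named, an energy here is an electronic energy at ωB97M-V/def2-TZVP on geometries from B3LYP-D3(BJ)/def2-SVP in the gas phase, and a barrier is counted from the reactant at its lowest located minimum. The calculation assigns this step an 18.1 kcal/mol barrier in electronic energy above the reactant at its lowest located minimum at ωB97M-V/def2-TZVP//B3LYP-D3(BJ)/def2-SVP in the gas phase.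

The blind forecast of 20.0 kcal/mol for the barrier in electronic energy above the reactant at its lowest located minimum at ωB97M-V/def2-TZVP//B3LYP-D3(BJ)/def2-SVP in the gas phase lies 1.9 kcal/mol over the calculated value and counts as a hit.

The same saddle point also carries an 18.1 kcal/mol barrier in electronic energy above the minimum at the reactant end of the path at ωB97M-V/def2-TZVP//B3LYP-D3(BJ)/def2-SVP in the gas phase.

Then there is the choice of method. Keeping the structures of the saddle point and of the minima on both sides as B3LYP-D3(BJ)/def2-SVP gave them, the barrier in electronic energy above the reactant at its lowest located minimum in the gas phase is 12.2 kcal/mol at B3LYP-D3(BJ)/def2-SVP, 10.2 kcal/mol at B3LYP-D3(BJ)/def2-TZVP, 19.7 kcal/mol at M06-2X/6-311+G(d,p), 16.9 kcal/mol at ωB97X-D/6-311+G(d,p) and 18.1 kcal/mol at ωB97M-V/def2-TZVP.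

Now take the changes one at a time. Going from B3LYP-D3(BJ)/def2-SVP to B3LYP-D3(BJ)/def2-TZVP//B3LYP-D3(BJ)/def2-SVP, in electronic energy in the gas phase, lowers the barrier, counted from the reactant at its lowest located minimum, by 2.0 kcal/mol. Next, going from B3LYP-D3(BJ)/def2-SVP to M06-2X/6-311+G(d,p)//B3LYP-D3(BJ)/def2-SVP, in electronic energy in the gas phase, raises the barrier, counted from the reactant at its lowest located minimum, by 7.5 kcal/mol. Likewise, going from B3LYP-D3(BJ)/def2-SVP to ωB97X-D/6-311+G(d,p)//B3LYP-D3(BJ)/def2-SVP, in electronic energy in the gas phase, raises the barrier, counted from the reactant at its lowest located minimum, by 4.7 kcal/mol.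

Where does the step lead? The path ends at a -26.3 kcal/mol reaction energy in electronic energy between the minima at the two ends of the path at ωB97M-V/def2-TZVP//B3LYP-D3(BJ)/def2-SVP in the gas phase. The geometry's own method gives a -32.3 kcal/mol reaction energy in electronic energy between the minima at the two ends of the path at B3LYP-D3(BJ)/def2-SVP in the gas phase. The two sides also show a -27.6 kcal/mol reaction energy in electronic energy between the separate, relaxed molecules of the two sides at ωB97M-V/def2-TZVP//B3LYP-D3(BJ)/def2-SVP in the gas phase.

The blind forecast of -22.0 kcal/mol for the reaction energy in electronic energy between the separate, relaxed molecules of the two sides at ωB97M-V/def2-TZVP//B3LYP-D3(BJ)/def2-SVP in the gas phase lies 5.6 kcal/mol over the calculated value.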